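Groups first, straight off the drawing `COC(=O)[C:8]1=[C:5](C(C)C)[O:7][C:6](=[O:10])[C:3]1=[O:4]>>COC(=O)[C:8]([C:5](C(C)C)=[O:7])=[C:3]=[O:4].[C-:6]#[O+:10]`: the methyl ester group sits on C8 and the isopropyl group on C5. The step drawn here, read from left to right, is a loss of carbon monoxide from a furan-2,3-dione to an alpha-oxoketene. The reactant is a five-membered ring of C8, C5, O7, C6 and C3, with C8-C5 drawn as its one carbon-carbon double bond. O7 is the ring oxygen, bonded to C5 and to C6. C6 carries O10 as a carbonyl oxygen, and its neighbour C3 carries O4 as a second carbonyl oxygen. Two bonds break, O7-C6 and C6-C3, and that takes C6 out of the ring with O10 attached. The second product is carbon monoxide, with C6-O10 drawn triple, a formal negative charge on C6 and a formal positive charge on O10. In the open chain O7-C5 rises to a double bond, C8-C5 drops to a single bond and C3-C8 rises to a double bond. The ketene carbon is C3, flanked by C8 and O4. C5 is now a ketone carbon attached to C8.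

A solvent model enters by single points alone, on the geometries optimised in the gas phase; the zero of every barrier is the reactant at its lowest located minimum; the level is B3LYP-D3(BJ)/def2-SVP throughout, and the kind of energy is electronic. For this step the calculation gives a barrier of 32.4 kcal/mol in a conductor-like polarizable continuum model of acetonitrile and of 33.5 kcal/mol in the SMD (solvation model based on density) continuum model of acetonitrile; that makes a shift of +1.1 kcal/mol. Across the 368 steps counted in this class, the median shift of the barrier is +1.2 kcal/mol; eight of ten lie between +0.9 kcal/mol and +1.5 kcal/mol; this step, itself counted, lies within that span. For a further step that belongs to this class, its barrier in the conductor-like model of acetonitrile plus 1.2 kcal/mol stands for the one in the SMD model of acetonitrile, the margin being 0.3 kcal/mol, the span's greatest distance from the median; the margin speaks of the shift alone and leaves open whether either model is right. Worked through for this step, 32.4 kcal/mol plus 1.2 kcal/mol equals 33.6 kcal/mol, while the SMD model of acetonitrile gives 33.5 kcal/mol, a distance of 0.1 kcal/mol, inside the margin; had nothing been added, 1.1 kcal/mol would lie between the two.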